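Start at the reactant end of the path, before any bond has started to change. The whole step as drawn: `c1coc([C@@H:5]2[CH:3]=[CH:7][CH2:9][N:1]=[N:8]2)c1>>c1coc(/[CH:5]=[CH:3]\[CH:7]=[CH2:9])c1.[N:8]#[N:1]`. On the left stands one molecule, `c1coc([C@@H:5]2[CH:3]=[CH:7][CH2:9][N:1]=[N:8]2)c1`; on the right stand two, the open-chain `c1coc(/[CH:5]=[CH:3]\[CH:7]=[CH2:9])c1` and dinitrogen, `[N:8]#[N:1]`. As drawn, from left to right, this step is a retro-Diels-Alder loss of dinitrogen from a 3,6-dihydropyridazine to a diene.

Note to self: walk the ring by its labels. Going round from the carbon with the substituent, C5 is bonded to C3, C3 is double-bonded to C7, C7 is bonded to C9, C9 is bonded to N1, N1 is double-bonded to N8, and N8 is bonded back to C5. That gives a six-membered ring of four carbons and two adjacent nitrogens.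

Now what each atom carries. C5 has one hydrogen and a furan ring, attached through the furan carbon next to the furan oxygen, and C5 is the one stereocentre in the molecule. C9 is a plain methylene with two hydrogens. C3 and C7 have one hydrogen each. N1 and N8 carry nothing beyond their ring bonds. The two carbons attached to the nitrogens therefore differ as drawn: one bears the furan ring, the other bears only hydrogens.

Bonds next. Two bonds break, C5-N8 and C9-N1, and no bond forms between atoms that were unbonded in the reactant. Four further bonds change order. C5-C3 rises to a double bond. C7-C9 rises to a double bond. C3-C7 drops to a single bond. N1-N8 rises to a triple bond, and that pair of atoms leaves as dinitrogen.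

Reading the product off the labels: C5, C3, C7 and C9 now form an open chain of four carbons with double bonds at both ends of it. The furan ring is still on C5, and none of its bonds is among those that change. C5 keeps its hydrogen and is no longer a stereocentre. C9 is now a terminal methylene, with its two hydrogens, at the far end of the diene from the furan ring.

A bond's progress is the share made of its change in Wiberg bond order from end to end of the path; the energies, electronic, in the gas phase, at B3LYP-D3(BJ)/def2-SVP, count from the minimum at the reactant end of the path. 7.6 kcal/mol up to the saddle point, -36.9 kcal/mol from end to end of the path. The saddle point has C5-N8 at 1.97 Å (bond order 0.50) and C9-N1 at 1.69 Å (bond order 0.70). At the saddle point the two breaking bonds have come 36% of their way on the mean; its class, 274 steps computed alike, has a median of 38%, with eight of ten from 35% to 41%: this step lies at the lower edge of that span, within a point of its end. Halved at the median of their reaction energies, -31.5 kcal/mol, these steps show a median of 38% at the saddle points of the more downhill half and of 39% in the other half: within a point of each other: in this class the two halves do not part; this step is of the more downhill half. Beside two other classes computed alike, from the most downhill on, each with its median reaction energy and the median of how far the bonds have come at its saddle points: this step's own class, 274 steps: -31.5 kcal/mol, 38%; 342 steps of the kind a [2+2] cycloaddition of a ketene with a carbonyl compound to a beta-lactone: -30.7 kcal/mol, 34%; 58 steps of the kind a 1,5-electrocyclisation of a vinyldiazo compound to a 3H-pyrazole: -2.4 kcal/mol, 41%. In this step's class the bonds have come within 3 points of the class's median in eight of ten or more of the steps: so much to allow for on a next step of the class. At the more reliable ωB97M-V/def2-TZVP the median reaction energy for the 1,5-electrocyclisation of a vinyldiazo compound to a 3H-pyrazole would be about -9 kcal/mol in place of -2.4 kcal/mol.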